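At the reactant end of the path, where no bond has yet started to change, the atoms stand joined as in the reaction `C[N:3]=[N+:1]=[N-:2].CCOC(=O)C[C:5]#[CH:4]>>CCOC(=O)C[c:5]1[n:2][n:1][n:3](C)[cH:4]1`. As drawn, from left to right, this step is a 1,3-dipolar cycloaddition of an azide to an alkyne. The azide `C[N:3]=[N+:1]=[N-:2]` is a chain of three nitrogen atoms: N3 carries the methyl group, N1 in the middle bears a formal positive charge, and N2 at the terminus bears a formal negative charge. The alkyne `CCOC(=O)C[C:5]#[CH:4]` has its triple bond between C4 and C5. C4 carries a hydrogen atom, and C5 carries a methylene group that leads on to the ethyl ester. Two bonds form: N3-C4 and N2-C5. The product `CCOC(=O)C[c:5]1[n:2][n:1][n:3](C)[cH:4]1` has a ring of five atoms, made up of the three nitrogen atoms of the azide and the two carbon atoms of the alkyne. In that ring C4 lies between N3 and C5, and N1 lies between N3 and N2. The methyl group stays on N3, the hydrogen atom stays on C4, and the side chain with the ester group stays on C5. N3-N1 and N1-N2, each drawn double in the azide, are ring bonds in the product, as is C4-C5, drawn triple in the alkyne. No bond of the ester group takes part in the change as drawn.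

Two conventions apply to everything that comes next. Unless something else is named, barriers are counted from the complex of the two partners and given in electronic energy, in the gas phase, at B3LYP-D3(BJ)/def2-SVP. Bond orders are Wiberg bond orders in the IAO basis. Where does the transition state lie? 30% of the stretch of the path in which the bonds change lies before the transition state. How far have the two forming bonds come there? At the transition state the two forming bonds stand, on average, at 21% of their change in bond order; under 40% counts as early and over 60% as late, so it is early; the per cent of the stretch measures something else, the place on the way. The atoms to look at now are N3 and C4 on one side, N2 and C5 on the other. Once 30% of the stretch of the path in which the bonds change lies behind, the electronic energy at B3LYP-D3(BJ)/def2-SVP in the gas phase has come to 18.8 kcal/mol above the complex of the two partners; N3-C4 measures 2.18 Å (bond order 0.28), N2-C5 measures 2.21 Å (0.28). In the calculation, the climb to that transition state comes out as an 18.8 kcal/mol barrier at B3LYP-D3(BJ)/def2-SVP in the gas phase, in electronic energy, above the complex of the two partners. Beside it stands a 22.6 kcal/mol barrier at ωB97M-V/def2-TZVP//B3LYP-D3(BJ)/def2-SVP in the gas phase, in electronic energy, above the complex of the two partners.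

Do N3-C4 and N2-C5 change together or one after the other? Along the path N3-C4 and N2-C5 change together. At what place does each of these bonds reach the middle of its change? N3-C4 reaches half of its change at 54% of the stretch of the path in which the bonds change, and N2-C5 reaches half of its change at 56% of that stretch. The path has a single stage.

The next atoms to look at are the same four: N3, C4, N2 and C5. Once 97% of the stretch of the path in which the bonds change lies behind, the electronic energy at B3LYP-D3(BJ)/def2-SVP in the gas phase has come to 52.3 kcal/mol below the complex of the two partners; N3-C4 measures 1.45 Å (bond order 1.18), N2-C5 measures 1.42 Å (1.24). At 97% of that stretch the path is not yet at its end: the energy there lies 19.9 kcal/mol above the minimum at the product end of the path. For the step as drawn, the calculation gives a -72.2 kcal/mol reaction energy at B3LYP-D3(BJ)/def2-SVP in the gas phase, in electronic energy, between the minima at the two ends of the path.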